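`C[N+:1](C)([CH2:2][CH3:8])[CH-:9][c:4]1cccnc1`

Four carbon groups sit on the positively charged nitrogen N1 in the structure as drawn: two methyl groups, an ethyl group attached through C2, and C9, which carries one hydrogen and a pyridine ring joined at C4: `C[N+:1](C)([CH2:2][CH3:8])[CH-:9][c:4]1cccnc1>>[CH2:8]=[CH2:2].C[N:1](C)[CH2:9][c:4]1cccnc1`. The step drawn here, read from left to right, is an alpha',beta elimination of a free ammonium ylide over five centres, the ylide carbon taking the beta hydrogen, giving an alkene and a tertiary amine. The reactant is one neutral molecule with two formal charges, plus on N1 and minus on C9, and these two atoms are directly bonded. The ethyl group ends in C8, a methyl carbon with three hydrogens, one of which is H8. C2, the methylene carbon between N1 and C8, carries two hydrogens. The pyridine ring has six members, and one ring carbon separates C4 from the ring nitrogen. The product side holds two separate molecules, both free of formal charges. One is ethene, `[CH2:8]=[CH2:2]`. Its carbons are C2 and C8, and C8-C2 rises to a double bond. The other is the amine `C[N:1](C)[CH2:9][c:4]1cccnc1`, in which N1 bears two methyl groups and C9. The new bond is H8-C9: H8 passes from C8 to C9, which in the amine is a methylene group between N1 and C4. H8-C8 breaks, and C2-N1 breaks, parting the two-carbon fragment from the nitrogen. The energies are electronic, in the gas phase; a reaction energy is the difference between the separate, relaxed molecules of the two sides; the two levels differ in how the energy is computed, not in the structures: the geometries are those of B3LYP-D3(BJ)/def2-SVP. This step's reaction energy is -25.5 kcal/mol at B3LYP-D3(BJ)/def2-SVP and -28.4 kcal/mol at B3LYP-D3(BJ)/def2-TZVP: a shift of -2.9 kcal/mol. For this class (35 counted steps), the median shift is -2.2 kcal/mol, with eight of ten between -3.3 kcal/mol and -1.0 kcal/mol; among those counted, this step lies inside that span. For a further step of this class, the class's rule gives that step's reaction energy at B3LYP-D3(BJ)/def2-TZVP as the one at B3LYP-D3(BJ)/def2-SVP less 2.2 kcal/mol, allowing 1.2 kcal/mol, as far as that span reaches from the median; the margin is on the shift between the two levels alone, not on how accurate either level is; the margin, 1.2 kcal/mol, is more than half of the median's 2.2 kcal/mol: the rule tells which way the reaction energy shifts rather than by how much. For this step the rule yields -25.5 kcal/mol less 2.2 kcal/mol, that is -27.7 kcal/mol, against -28.4 kcal/mol at B3LYP-D3(BJ)/def2-TZVP, a gap of 0.7 kcal/mol, inside the margin; without the median shift the two values lie 2.9 kcal/mol apart.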